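Two bonds carry this step, read from left to right in `Fc1ccc(CC[S@@H+:7][SiH2-:9])cc1>>Fc1ccc(CC[S:7][SiH3:9])cc1`: Si9-H7 has to form and S7-H7 has to break. As drawn, from left to right, this step is a shift of a hydrogen from sulfur to silicon in the Lewis adduct of a silylene with a single thiol molecule, the second half of the insertion into the S-H bond, computed in the gas phase.

Look at what is drawn. On the left, S7 holds three things: the carbon chain, H7 and Si9. It carries a formal plus charge, and Si9, with two hydrogens of its own, carries a formal minus charge. On the right both charges are gone, S7 holds the chain and Si9, and Si9 has three hydrogens. The fluorinated ring and its two-carbon tether are drawn alike on both sides, so the drawn change comes down to one hydrogen moving between two bonded atoms.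

Before planning anything around this adduct, I want a number for that move, and one saddle point can be quoted as several numbers. How high is the climb for H7 on its way from S7 to Si9? From which point is that climb counted? What happens to the figure when the same structures go to other methods, and what happens when a solvent surrounds them? How far down does the step end?

Energies are given in electronic energy at ωB97M-V/def2-TZVP//B3LYP-D3(BJ)/def2-SVP in the gas phase and a barrier is counted from the reactant at its lowest located minimum, unless something else is named. The hydrogen shift costs a 21.6 kcal/mol barrier above the reactant at its lowest located minimum, in electronic energy at ωB97M-V/def2-TZVP//B3LYP-D3(BJ)/def2-SVP in the gas phase.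

Now the starting point. A barrier is a difference between two points, and the saddle point is only one of them. The same saddle point then stands at a 17.9 kcal/mol barrier above the minimum at the reactant end of the path, in electronic energy at ωB97M-V/def2-TZVP//B3LYP-D3(BJ)/def2-SVP in the gas phase.

Next, keep the structures fixed and change only the method for the energy. One set of structures, the saddle point and the minima on both sides as optimised at B3LYP-D3(BJ)/def2-SVP, gives a barrier in electronic energy above the reactant at its lowest located minimum in the gas phase of 17.5 kcal/mol at B3LYP-D3(BJ)/def2-SVP, 20.0 kcal/mol at B3LYP/6-31G(d), 21.3 kcal/mol at M06-2X/6-31G(d), 18.9 kcal/mol at PBE0-D3(BJ)/def2-TZVP and 21.6 kcal/mol at ωB97M-V/def2-TZVP. Each of these can also be set against the method that optimised the structures. From B3LYP-D3(BJ)/def2-SVP to B3LYP/6-31G(d)//B3LYP-D3(BJ)/def2-SVP the barrier, counted from the reactant at its lowest located minimum, rises by 2.5 kcal/mol; both barriers are in electronic energy in the gas phase. The next comparison runs the same way: from B3LYP-D3(BJ)/def2-SVP to M06-2X/6-31G(d)//B3LYP-D3(BJ)/def2-SVP the barrier, counted from the reactant at its lowest located minimum, rises by 3.8 kcal/mol; both barriers are in electronic energy in the gas phase. For the third, from B3LYP-D3(BJ)/def2-SVP to PBE0-D3(BJ)/def2-TZVP//B3LYP-D3(BJ)/def2-SVP the barrier, counted from the reactant at its lowest located minimum, rises by 1.4 kcal/mol; both barriers are in electronic energy in the gas phase.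

The surroundings come last, with two solvents, each under two continuum models. In the first solvent, the barrier, counted from the reactant at its lowest located minimum, rises by 3.2 kcal/mol on the way from the gas phase into a conductor-like polarizable continuum model of acetonitrile, at B3LYP-D3(BJ)/def2-SVP, in electronic energy. With the other model of that solvent, the barrier, counted from the reactant at its lowest located minimum, rises by 3.0 kcal/mol on the way from the gas phase into the SMD (solvation model based on density) continuum model of acetonitrile, at B3LYP-D3(BJ)/def2-SVP, in electronic energy. Moving to the second solvent, the barrier, counted from the reactant at its lowest located minimum, rises by 1.7 kcal/mol on the way from the gas phase into a conductor-like polarizable continuum model of toluene, at B3LYP-D3(BJ)/def2-SVP, in electronic energy. With its other model, the barrier, counted from the reactant at its lowest located minimum, rises by 1.4 kcal/mol on the way from the gas phase into the SMD (solvation model based on density) continuum model of toluene, at B3LYP-D3(BJ)/def2-SVP, in electronic energy.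

What remains is where the step leads: the former H7 on Si9, with both formal charges gone. The step has a reaction energy of -47.5 kcal/mol between the minima at the two ends of the path, in electronic energy at ωB97M-V/def2-TZVP//B3LYP-D3(BJ)/def2-SVP in the gas phase. Its path carries a reaction energy of -46.4 kcal/mol between the minima at the two ends of the path, in electronic energy at B3LYP-D3(BJ)/def2-SVP in the gas phase.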